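What happens to the barrier of this aldehyde cycloaddition when the 3-pyridyl group is swapped for a dimethylcarbamoyl group?

Good question, and the drawings come first. The 3-pyridyl member is `C/[CH:4]=[CH:8]/[CH:2]=[CH2:7].c1cncc(C[CH:3]=[O:1])c1>>C[C@@H:4]1[CH:8]=[CH:2][CH2:7][O:1][C@H:3]1Cc1cccnc1`, and the dimethylcarbamoyl member is `C/[CH:4]=[CH:8]/[CH:2]=[CH2:7].CN(C)C(=O)C[CH:3]=[O:1]>>CN(C)C(=O)C[C@H:3]1[C@H:4](C)[CH:8]=[CH:2][CH2:7][O:1]1`. In both, the diene `[CH2:7]=[CH:2]/[CH:8]=[CH:4]/C` carries a methyl group on C4 and two hydrogens on C7. Each aldehyde has C3 double-bonded to O1, and C3 bears a methylene group. That methylene holds the varied group: the 3-pyridyl ring in `[O:1]=[CH:3]Cc1cccnc1` and the dimethylcarbamoyl group in `CN(C)C(=O)C[CH:3]=[O:1]`. The varied group thus sits one carbon away from C3, on an atom that gains no bond. Two bonds form, C4-C3 and C7-O1.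

The forecaster reasoned that a carbonyl partner would need to be made more electrophilic. It reasoned that the comparison would turn on which group drains more density from the aldehyde carbon. It expected the dimethylcarbamoyl group to pull density through the bonds, and it expected the polar carbonyl of that group to ease the transition state by its dipole. The forecaster thought that the 3-pyridyl group would withdraw only weakly across the methylene. It expected the dimethylcarbamoyl member to have the lower barrier, and it guessed a figure for the gap.

Unless something else is named, an energy here is an electronic energy at ωB97M-V/def2-TZVP on geometries from B3LYP-D3(BJ)/def2-SVP in the gas phase and a barrier is counted from the separated molecules. The blind forecast that the dimethylcarbamoyl member would have the lower barrier holds: the barrier in electronic energy above the separated molecules at ωB97M-V/def2-TZVP//B3LYP-D3(BJ)/def2-SVP in the gas phase for the dimethylcarbamoyl member, 24.7 kcal/mol, is lower than that for the 3-pyridyl member, 25.8 kcal/mol. The barrier in electronic energy above the separated molecules at ωB97M-V/def2-TZVP//B3LYP-D3(BJ)/def2-SVP in the gas phase of the 3-pyridyl member lies 1.1 kcal/mol above that of the dimethylcarbamoyl member. As for the size of that gap, the blind forecast of 1.5 kcal/mol for the gap by which the dimethylcarbamoyl member would lie below the other, both barriers taken in electronic energy above the separated molecules at ωB97M-V/def2-TZVP//B3LYP-D3(BJ)/def2-SVP in the gas phase, came out 0.4 kcal/mol too large, which counts as a hit.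

Now each member's transition state. In both, the reacting atoms form a ring of six atoms, exo in each case. Start from the side of the change, at C3. The bond to ask about there is C4-C3, and then comes C7-O1 at the other end, through O1. The bond orders are of Wiberg's kind, in the IAO basis and the charges are IAO charges, at B3LYP-D3(BJ)/def2-SVP. Bond by bond and atom by atom, the two members are about the same in the share of its change in bond order that C4-C3 has made, the share of its change in bond order that C7-O1 has made, the charge on C4, the charge on C7, the charge on C3 and the charge on O1, all at the transition state. Along the reaction path, the transition state is central in both members.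

The step ends in the products `C[C@@H:4]1[CH:8]=[CH:2][CH2:7][O:1][C@H:3]1Cc1cccnc1` and `C[C@@H:4]1[CH:8]=[CH:2][CH2:7][O:1][C@H:3]1CC(=O)N(C)C`, where C3, C4, C8, C2, C7 and O1 make up a six-membered ring. In each of them C8-C2 is the double bond of the ring and C3-O1 is a single bond. For the whole step, the reaction energy in electronic energy between the separate, relaxed molecules of the two sides at ωB97M-V/def2-TZVP//B3LYP-D3(BJ)/def2-SVP in the gas phase for the dimethylcarbamoyl member, -27.3 kcal/mol, and that for the 3-pyridyl member, -27.5 kcal/mol, are about the same.

One comparison remains, with the energies taken from the method that made the geometries. The barrier in electronic energy above the separated molecules at B3LYP-D3(BJ)/def2-SVP in the gas phase for the dimethylcarbamoyl member, 18.1 kcal/mol, is lower than that for the 3-pyridyl member, 19.7 kcal/mol.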